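Start at the reactant end of the path, with the whole step written out as labelled structures: `CCOc1ccc(/[N:1]=[C:3](\C)[N:5]=[N+:8]=[N-:4])cc1>>CCOc1ccc(-[n:1]2[c:3](C)[n:5][n:8][n:4]2)cc1`. On the left a benzene ring carries an ethoxy group and, para to it, the nitrogen N1. N1 is joined by a double bond to C3. C3 bears a methyl group and is also bonded to N5, the inner atom of an azide chain of three nitrogen atoms, N5, N8 and N4. N8, in the middle, has the formal positive charge, and N4, at the outer end, has the formal negative charge. The only ring on this side is the benzene ring.

On the right a second ring has appeared. It is five-membered and holds four nitrogen atoms and one carbon atom. Its members, in order around the ring, are N1, C3, N5, N8 and N4. The methyl group stays on C3, the benzene ring stays on N1, and no hydrogen moves.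

The step drawn here, read from left to right, is an azide-tetrazole ring closure.

Which bonds take part? To follow them along the path a measure is needed: the bond orders are of Wiberg's kind, in the IAO basis and the charges are IAO charges. The structures name one new bond, N1-N4, which joins the nitrogen carrying the benzene ring to the outer end of the azide chain. No bond is drawn as breaking. Three further bonds keep their atoms on both sides and change in computed order: C3-N5, N1-C3 and N8-N4.

The pair to watch is N1 and N4, the two atoms that become bonded. How far apart do they stand near the start of the stretch in which the bonds change, and at what energy? The level is B3LYP-D3(BJ)/def2-SVP in the gas phase and the energies are given in electronic energy, unless something else is named; a barrier is counted from the minimum at the reactant end of the path. In the calculation, at 3% of the stretch of the path in which the bonds change the electronic energy at B3LYP-D3(BJ)/def2-SVP in the gas phase is 10.8 kcal/mol above the minimum at the reactant end of the path, with N1-N4 at 2.50 Å (bond order 0.12).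

Where on that stretch does the transition state lie? The transition state comes at 32% of the stretch of the path in which the bonds change. In the optimised saddle-point structure, at 32% of the stretch of the path in which the bonds change the electronic energy at B3LYP-D3(BJ)/def2-SVP in the gas phase is 13.6 kcal/mol above the minimum at the reactant end of the path, with N1-N4 at 2.18 Å (bond order 0.32). Judged by how far the bond changes have come, the transition state is early.

How high is the climb, then? The calculation assigns the step a 13.6 kcal/mol barrier in electronic energy above the minimum at the reactant end of the path at B3LYP-D3(BJ)/def2-SVP in the gas phase, and beside it stands a 14.4 kcal/mol barrier in electronic energy above the minimum at the reactant end of the path at ωB97M-V/def2-TZVP//B3LYP-D3(BJ)/def2-SVP in the gas phase.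

In how many stages does the path run from one end to the other? The path runs in one stage.

Where along the stretch does the new bond between N1 and N4 reach its midpoint? N1-N4 is half changed at 58% of the stretch of the path in which the bonds change.

The point to look at next lies toward the close of the stretch. How long is N1-N4 there, where does the energy stand, and how much of the path remains? The calculation finds that at 97% of the stretch of the path in which the bonds change the electronic energy at B3LYP-D3(BJ)/def2-SVP in the gas phase is 6.6 kcal/mol below the minimum at the reactant end of the path, with N1-N4 at 1.45 Å (bond order 1.10). At 97% of that stretch the path is not yet at its end: the energy there lies 6.5 kcal/mol above the minimum at the product end of the path. The step as a whole has a reaction energy of -13.1 kcal/mol in electronic energy between the minima at the two ends of the path at B3LYP-D3(BJ)/def2-SVP in the gas phase.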